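Start at the reactant end of the path, with the two molecules exactly as drawn: `Fc1ccccc1[C:3]#[N+:5][S-:6].O=C[CH:8]=[CH2:4]>>O=C[C@H:8]1[S:6][N:5]=[C:3](c2ccccc2F)[CH2:4]1`.

Take the left-hand molecule first. You have a benzene ring with a fluorine on it, and the ring carbon next to the fluorine-bearing one carries C3. C3 is joined to N5 by a triple bond. N5 carries a formal positive charge, and S6, bonded to N5 alone, carries a formal negative charge. So the reacting unit is a chain of three atoms: C3, N5, S6.

And the second molecule? It is a chain of four heavy atoms. An oxygen is doubly bonded to a carbon, that carbon is bonded to C8, and C8 is doubly bonded to C4. C8 bears the aldehyde group, and C4 is a methylene end.

Now look across the arrow. The molecule on the right holds a five-membered ring. Go round it and you meet C8, S6, N5, C3 and C4, and then C8 again. The aldehyde group stays on C8, and the fluorinated ring stays on C3. What must change? Two bonds form, C3-C4 and S6-C8. C4-C8 drops to a single bond. C3-N5 is a triple bond on the left and a double bond on the right. The two formal charges are gone on the right.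

As drawn, from left to right, this step is a 1,3-dipolar cycloaddition of a nitrile sulfide to an alkene.

So what is open for you? Where on the path does the transition state lie? How high is it? In how many stages does the path run? Where is each new bond half changed?

You need two conventions for what comes next. Barriers are counted from the complex of the two partners; unless something else is named they are given in electronic energy, in the gas phase, at B3LYP-D3(BJ)/def2-SVP. The charges are IAO charges and the bond orders are of Wiberg's kind, in the IAO basis.

Look at the pairs of atoms that carry the new bonds, C3 with C4 and S6 with C8. In the calculation, 2% into the stretch of the path in which the bonds change, the electronic energy at B3LYP-D3(BJ)/def2-SVP in the gas phase stands at 7.2 kcal/mol above the complex of the two partners; C3-C4 is 2.69 Å long (bond order 0.06), S6-C8 is 3.06 Å long (0.05).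

Now to the top of the climb. Where does it lie? The transition state comes at 32% of the stretch of the path in which the bonds change. Judged by how far the bond changes have come, the transition state is early.

How high is it? The calculation finds a barrier in electronic energy above the complex of the two partners at B3LYP-D3(BJ)/def2-SVP in the gas phase that comes to 10.5 kcal/mol. Right beside that number goes a barrier in electronic energy above the complex of the two partners at ωB97M-V/def2-TZVP//B3LYP-D3(BJ)/def2-SVP in the gas phase that comes to 13.0 kcal/mol.

What about the shape of the path? The path runs in one stage.

And where is each new bond half changed? C3-C4 is half changed at 44% of the stretch of the path in which the bonds change, and S6-C8 is half changed at 57% of that stretch.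

Now return to those two pairs of atoms at one more point of the path. On the computed path, 99% into the stretch of the path in which the bonds change, the electronic energy at B3LYP-D3(BJ)/def2-SVP in the gas phase stands at 26.1 kcal/mol below the complex of the two partners; C3-C4 is 1.54 Å long (bond order 0.97), S6-C8 is 2.06 Å long (0.82).

At 99% of that stretch the path is not yet at its end: the energy there lies 4.7 kcal/mol above the minimum at the product end of the path. The calculation arrives at a -30.8 kcal/mol reaction energy in electronic energy between the minima at the two ends of the path at B3LYP-D3(BJ)/def2-SVP in the gas phase. With the geometries unchanged, a better level, ωB97M-V/def2-TZVP, gives this step a reaction energy of -41.5 kcal/mol.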